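`[Pd+:5]<-1<-2(<-[P:1](C)(C)c3c([P:2]2(C)C)cccc3)([c:4]2ccc3c(c2)[n+](c(c([n+]3[O-])Cc2ccccc2)C)[O-])<-[CH2:6]=[CH:3]1C#N`

Begin with what stays put on both sides of the step: the benzene ring that carries P1 and P2, each with its methyl groups, stays on Pd5, the nitrile stays on C3, and the quinoxaline dioxide, with its methyl and benzyl groups, stays whole. Here is the step, and read it with care: `[Pd+:5]<-1<-2(<-[P:1](C)(C)c3c([P:2]2(C)C)cccc3)([c:4]2ccc3c(c2)[n+](c(c([n+]3[O-])Cc2ccccc2)C)[O-])<-[CH2:6]=[CH:3]1C#N>>[Pd+:5]<-12<-3(<-[P:2](c4ccccc4[P:1]1(C)C)(C)C)<-[c:4]1(ccc4c([n+](c(C)c(Cc5ccccc5)[n+]4[O-])[O-])[cH]31)[CH2:6][C@H:3]2C#N`. Arrows mark ligand atoms that lend electrons to the metal, and arrows from neighbouring carbons stand together for one side-on hold. What sits on the metal? At the start Pd5 carries bis(dimethylphosphino)benzene, and Pd5 also carries C4 of the quinoxaline dioxide and the alkene C3-C6. The whole is a cation with one charge, taken without a counterion. The step is the shift of an aryl carbon from cationic palladium to a bound alkene. In the drawing C4-C6 forms while Pd5-C6 breaks and Pd5-C4 loosens. Behind both energies and geometries stands OrbMol v2, a neural network potential. Where do the ligands stand? At the start C4 stands across Pd5 from P2, at the end C3 from P1; forms with the ligands rearranged were not examined. The alkene starts in the plane of the other ligands, so no turn from an upright form is in the barrier. Where does the aryl end up? The ring that moved stays on Pd5 at the end, side-on through C4 and its neighbour.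

The forecaster had the drawing, the kind of step, the method and a note on the starting form, but no number. The forecaster read a cationic centre held by a rigid chelate of two strongly donating phosphines, with the aryl and the alkene as neighbours, ready for migration after only a modest reorganisation. The nitrile, it reasoned, weakened the alkene's donation to the cationic metal yet made the unhindered terminal carbon C6 a good acceptor for the aryl, leaving palladium on C3. The two oxidised ring nitrogens, it judged, made the aryl electron-poor and a more reluctant migrant than a simple phenyl, while the strong phosphine helped by labilising Pd5-C4, and together these pointed to a moderate barrier. At the transition state it pictured a tight arrangement, with the aryl still in contact with the metal and Pd5-C4 stretched only slightly. It judged the step clearly downhill in electronic energy, as a carbon-carbon pi bond gave way to a sigma bond and the alkyl bearing the nitrile made a stabilised ligand.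

Now for the calculation. How far has the new bond come? At the transition state C4-C6 reads 2.06 Å; it is 2.65 Å before the step and 1.51 Å after the step. Set the forecast beside it: the guess for C4-C6 at the saddle point, 2.02 Å, ended up 0.04 Å too short. What about the bond to the migrating carbon? Pd5-C4 is 2.07 Å before the step and 2.14 Å in the transition state, and for Pd5-C4 at the saddle point the guess came to 2.11 Å, 0.03 Å too short. What of the alkene carbons? Before the step Pd5-C6 is 2.35 Å, at the saddle point 2.32 Å, after the step 2.76 Å. C3-C6 passes from 1.36 Å before the step to 1.43 Å at the transition state and to 1.53 Å after the step. Pd5-C3 goes from 2.14 Å at the saddle to 2.10 Å after the step. And the phosphines? Pd5-P2 passes from 2.36 Å before the step to 2.29 Å in the transition structure and to 2.25 Å after the step, and at the transition state Pd5-P1 comes to 2.30 Å; it is 2.26 Å before the step and 2.36 Å after the step.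

OrbMol v2 imitates ωB97M-V/def2-TZVPD; a small network taught at that level on similar steps corrected the electronic energies. What does the climb cost? The scale is gas-phase electronic energy, from the first minimum, unless said otherwise. The step carries a 7.3 kcal/mol barrier in electronic energy. A single initial conformer lies behind the barrier. On the barrier in electronic energy the forecaster named 15.0 kcal/mol, which is 7.7 kcal/mol too high. The companion figure is 7.9 kcal/mol as the free energy of activation at 298 K and one atmosphere (low modes after Grimme). The thermal terms stem from the potential without the correction. Where does the step finish? The end lies 30.3 kcal/mol below the start in electronic energy. For end minus start in electronic energy the guess stood at -14.0 kcal/mol, 16.3 kcal/mol too high. In free energy at 298 K, the end minus the start is -28.8 kcal/mol. From there the end faces an activation barrier of 37.6 kcal/mol in electronic energy for the way back.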